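The one bond that has to be broken in `C[C:6]1=[C:8](O)[CH:1](C)[CH2:5]1>>C[C:6](/[C:8](O)=[CH:1]/C)=[CH2:5]` is C1-C5, and no bond has to be made between atoms that are unbonded in the reactant. A class means here the same pattern of bonds that form, break or change their order, between the same elements; its members are steps of two public data sets, computed anew.

The reactant is a cyclobutene, drawn as a ring of four carbons that runs from C6 to C8, on to C1, on to C5 and back to C6. The one double bond of the ring joins C6 and C8. C6 bears a methyl group. C8 bears a hydroxyl group, and the reactant is therefore an enol. C1 bears one hydrogen and a second methyl group, and the drawing gives this carbon no defined configuration. C5 is a methylene carbon with no other substituent.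

In the step, C1-C5 breaks, and the ring opens at that bond. C1-C8 rises to a double bond. C8-C6 drops to a single bond. C5-C6 rises to a double bond. No hydrogen changes its carbon. The hydroxyl group and both methyl groups stay on the atoms that bore them. At the saddle point the reacting atoms C1, C5, C6 and C8 form a ring of four atoms.

The product is an open-chain conjugated diene and a dienol, with its new double bonds at C1-C8 and C5-C6. C5 is now a terminal methylene carbon, and C1 is now a vinylic carbon whose methyl group is drawn trans to C6 across C1-C8.

Both barriers are electronic energies in the gas phase, counted from the minimum at the reactant end of the path, on geometries from B3LYP-D3(BJ)/def2-SVP. This step's barrier reads 35.0 kcal/mol at B3LYP/def2-SVP and 34.5 kcal/mol at B3LYP-D3(BJ)/def2-SVP, a move by -0.5 kcal/mol. Eight of ten of the 40 steps of its class computed alike show a move between -0.7 kcal/mol and -0.1 kcal/mol, with a median of -0.4 kcal/mol: this step lies inside that span. The barrier at B3LYP/def2-SVP with the class's median added came within 0.3 kcal/mol of the barrier at B3LYP-D3(BJ)/def2-SVP in eight of ten or more of these steps: allow for as much on a next step of the class. For this step the sum is 34.6 kcal/mol and the barrier at B3LYP-D3(BJ)/def2-SVP 34.5 kcal/mol: 0.1 kcal/mol apart, within the allowance; taken as it is, the barrier at B3LYP/def2-SVP misses that at B3LYP-D3(BJ)/def2-SVP by 0.5 kcal/mol; this step is one of the 40 steps counted.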